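`COC(=O)c1cc[c:1]([CH-:2][O:4][CH2:5][CH:8]=[CH2:9])cc1`

Notes on this step, for later use. Start at C2, the carbon with the formal negative charge: it carries one hydrogen, the oxygen O4 and the aryl ring, attached through the ring carbon C1. That ring is a six-membered benzene ring, and para to C1 sits the methyl ester group. On the other side of O4 comes an allyl chain: the methylene carbon C5, then the vinylic carbon C8, then the terminal methylene carbon C9, with the double bond drawn between C8 and C9. So the reactant is a benzylic carbanion on the oxygen of an allyl ether.

The reaction as drawn: `COC(=O)c1cc[c:1]([CH-:2][O:4][CH2:5][CH:8]=[CH2:9])cc1>>COC(=O)c1cc[c:1]([C@@H:2]([CH2:9][CH:8]=[CH2:5])[O-:4])cc1`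

Now the product end. C2 still holds its hydrogen, O4 and the aryl ring, and its fourth substituent is the allyl chain, attached through C9. The chain is therefore bonded by the opposite end from the one that held O4. O4 no longer holds C5 and carries the formal negative charge as an alkoxide. C5 is now the terminal methylene carbon of the chain, and the double bond is drawn between C5 and C8. C2 is a stereocentre in the product, drawn as one enantiomer. The ester group and the benzene ring are drawn the same on both sides. So one carbon-carbon bond forms and one carbon-oxygen bond breaks in the same step. At the saddle point, five of the six labelled atoms, C2, O4, C5, C8 and C9, form a ring, and C1 stands outside it.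

How high is the saddle point between these two structures?

Each number in a solvent rests on single points at the gas-phase geometries, in electronic energy at B3LYP-D3(BJ)/def2-SVP, and is set against the gas phase; the barrier is counted from the minimum at the reactant end of the path; up to 0.5 kcal/mol counts as about the same. The calculation gives this step a barrier of 8.7 kcal/mol in the gas phase. For acetonitrile, the conductor-like model raises the barrier by 2.0 kcal/mol; SMD raises it by 2.1 kcal/mol. For toluene, the conductor-like model raises the barrier by 1.0 kcal/mol; SMD raises it by 0.7 kcal/mol. Of the two solvents in the conductor-like model, acetonitrile gives the higher barrier, by 1.0 kcal/mol. Charges are IAO charges. The labelled atoms as drawn are the ring carbon C1, the carbanion carbon C2, the oxygen O4 and the three allyl carbons C5, C8 and C9: C9-C2 forms, C5-O4 breaks, C8-C5 rises to a double bond and C9-C8 drops to a single bond. At the transition state the labelled atoms bear 0.11 e more charge, signs aside, than at the reactant end of the path. In every 100 steps computed alike whose labelled atoms bear over 0.10 e more charge, signs aside, at the transition state, acetonitrile in the conductor-like model lowers the barrier in 64, raises it in 15 and leaves it about the same in 21: this step belongs to the 15 with the higher barrier; in SMD acetonitrile raises this step's barrier. On the same geometries the more reliable ωB97M-V/def2-TZVP gives this step a gas-phase barrier of 15.7 kcal/mol.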